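`C[n:7]1[n:4][c:9](-c2ccc(Cl)cc2)[o:2][c:3]1=O`

Two bonds, C9-O2 and N7-C3, are the ones to break in `C[n:7]1[n:4][c:9](-c2ccc(Cl)cc2)[o:2][c:3]1=O>>C[N-:7][N+:4]#[C:9]c1ccc(Cl)cc1.O=[C:3]=[O:2]`. As drawn, from left to right, this step is a loss of carbon dioxide from a 1,3,4-oxadiazol-2(3H)-one to a nitrile imine. The left side is one neutral molecule, built on a five-membered ring of N7, N4, C9, O2 and C3, in which N7 and N4 are directly bonded and O2 is the one ring oxygen. C3 carries an exocyclic carbonyl oxygen, N7 carries a methyl group and C9 carries a para-chlorophenyl group. The right side is two molecules. C9-O2 breaks and N7-C3 breaks in the same step, and these two cuts divide the ring into a piece of two ring atoms, C3 and O2, and a piece of three, C9, N4 and N7. No two atoms that are separate on the left become bonded on the right. In the smaller piece, C3-O2 rises to a double bond, and C3 now bears two double bonds to oxygen, which makes this piece carbon dioxide. The larger piece is an open chain with a triple bond drawn between C9 and N4. Its formal charges are positive on N4 and negative on N7, and the chain as a whole is neutral. Throughout this class one molecule becomes two; everything here is at B3LYP-D3(BJ)/def2-SVP in the gas phase, the geometries and harmonic frequencies too; for both reaction energies the reactant side's energy is taken off the product side's: a difference between the separate, relaxed molecules of the two sides; free energies are for ideal gases at 298.15 K, each species at 1 atm. For this step the calculation gives a reaction energy of 49.9 kcal/mol in electronic energy and of 33.4 kcal/mol in free energy: its correction is -16.5 kcal/mol. -13.7 kcal/mol is the entropy term by itself: splitting one molecule into two trades vibration for translation and rotation; zero-point energy and thermal enthalpy make up the other -2.8 kcal/mol of the correction. Over 8,144 computed steps of every class in which one molecule becomes two (up to 24 non-hydrogen atoms), -15.1 kcal/mol is the median correction, and from -17.1 kcal/mol to -13.3 kcal/mol lie four in five; for a similar step of a class not counted here: take 15.1 kcal/mol off its electronic reaction energy; margin 2.0 kcal/mol. The margin is too narrow for some kinds of splitting, though, which take off about 18 kcal/mol. -16.4 kcal/mol is the median correction of 111 counted steps of this one class; four in five of them lie from -16.9 kcal/mol to -15.7 kcal/mol; this step lies inside that range. The reaction energy in free energy of a further step of this class is estimated by its electronic reaction energy less 16.4 kcal/mol, the margin being 0.7 kcal/mol, as far as that range reaches from the median; it is the correction's spread that the margin measures: how accurate the reaction energy is at this level is another matter. On this step, by the count of molecules alone, 49.9 kcal/mol less 15.1 kcal/mol gives 34.8 kcal/mol, 1.4 kcal/mol from the computed 33.4 kcal/mol: inside the count's margin of 2.0 kcal/mol. Worked with the class's median, 49.9 kcal/mol less 16.4 kcal/mol comes to 33.5 kcal/mol, 0.1 kcal/mol from the computed 33.4 kcal/mol, inside the class's margin of 0.7 kcal/mol; on this step the class's rule is the closer of the two.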